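In `c1ccc([N-:1][N+:8]#[CH:9])cc1.COC[C:6]#[N:4]>>COC[c:6]1[n:1](-c2ccccc2)[n:8][cH:9][n:4]1`, a phenyl ring sits on N1, a formally negative nitrogen, and C9, at the other end of the three-atom chain N1, N8, C9, carries one hydrogen. Between them stands N8, formally positive, joined to N1 by a single bond and to C9 by a triple bond. This reactant is neutral overall, with its two formal charges on adjacent nitrogens, and the phenyl ring is its only substituent. The partner is methoxyacetonitrile: C6 is triple-bonded to N4, the carbon next to C6 is a methylene bearing a methoxy group, and N4 carries no substituent. The reaction joins the two ends of the chain to the two atoms of the cyano group: C9-N4 forms between the hydrogen-bearing carbon and the cyano nitrogen, and N1-C6 forms between the phenyl-bearing nitrogen and the cyano carbon. No bond breaks: C9-N8 and N4-C6, each triple in the reactants, stay on as bonds of the new ring. New in the product is a neutral five-membered ring of three nitrogens and two carbons, with no formal charge left on any atom.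

A card (a summary in numbers, counted over reactions of one class) of this reaction's class rests on 55 reactions that we have computed ourselves; each is, as drawn, a 1,3-dipolar cycloaddition of a nitrile imine to a nitrile; without exception they pair a nitrile imine with a nitrile whose cyano group stands on a saturated carbon or an aromatic ring, a cyanoformate ester, a carbamoyl cyanide, a sulfonyl cyanide, or an N,N-disubstituted cyanamide. Energies are electronic energies at ωB97M-V/def2-TZVP//B3LYP-D3(BJ)/def2-SVP in the gas phase; a barrier counts from the separated molecules. The card's barriers have a median of 5.7 kcal/mol; eight of ten lie between 2.1 kcal/mol and 8.5 kcal/mol. The card checks itself: one member is left out and estimated by the median of the rest, and so each in turn; the mean miss is 2.3 kcal/mol, and 47% of the members are met within two kcal/mol. Left out in its turn, this reaction is given 5.6 kcal/mol. The barrier that the calculation finds for this reaction is 6.3 kcal/mol. Held against the range that eight in ten of the card's barriers fill, this barrier lies inside it. The estimate stands 0.7 kcal/mol too low, which is smaller than the 2.3 kcal/mol that the card errs by on the mean. At the saddle point, the card has C9-N4 between 1.96 Å and 2.38 Å in eight of ten reactions and estimates 2.11 Å; calculated: 2.07 Å; the card has N1-C6 between 2.14 Å and 2.70 Å in eight of ten reactions and estimates 2.34 Å; calculated: 2.38 Å. N1-C6 is the longer of the two forming bonds in the card's estimate and in the calculation alike.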